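`COC[C:5]1=[C:4](F)[C:8](=[O:1])[C:2](=[O:6])[O:7]1`

Let us begin with what hangs on the ring. The drawn ring has five members. C2 carries the oxygen O6 and sits between the ring oxygen O7 and C8, and C8 carries the oxygen O1. Next along the ring comes C4 with its fluorine, then C5 with the methoxymethyl group, and C5 is bonded to O7.

We write the step out on the board: `COC[C:5]1=[C:4](F)[C:8](=[O:1])[C:2](=[O:6])[O:7]1>>COC[C:5]([C:4](F)=[C:8]=[O:1])=[O:7].[C-:2]#[O+:6]`. As drawn, from left to right, this step is a loss of carbon monoxide from a furan-2,3-dione to an alpha-oxoketene.

Reading across the two sides, O7-C2 and C2-C8 break, and C2 leaves with O6 as carbon monoxide. C8-C4 rises to a double bond, O7-C5 rises to a double bond, and C4-C5 drops to a single bond.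

What might we look for, with only these structures to go on? The forecaster reasoned that the step should be allowed and pass through a single transition state. The forecaster reasoned that a ring like this should be fragile toward heat. It expected a barrier suited to a loss of carbon monoxide at moderately elevated temperatures. The forecaster reasoned that the bookkeeping of the whole step would be roughly balanced. It argued that two single bonds and the ring double bond would be lost. It argued that the triple bond of carbon monoxide, a new carbonyl at C5 and a ketene double bond would stand against them. It expected the electronic energy to end slightly uphill.

Now we need an energy scale. What follows is electronic energy at ωB97M-V/def2-TZVP on geometries from B3LYP-D3(BJ)/def2-SVP in the gas phase, with each barrier counted from the reactant at its lowest located minimum, wherever nothing else is named. The climb to the saddle point comes out as a 28.9 kcal/mol barrier above the reactant at its lowest located minimum, in electronic energy at ωB97M-V/def2-TZVP//B3LYP-D3(BJ)/def2-SVP in the gas phase. The blind forecast of 33.0 kcal/mol for the barrier in electronic energy above the reactant at its lowest located minimum at ωB97M-V/def2-TZVP//B3LYP-D3(BJ)/def2-SVP in the gas phase was 4.1 kcal/mol too high.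

Let us hold the geometries fixed and change the level. The barrier in electronic energy above the reactant at its lowest located minimum in the gas phase, always with the saddle point and the minima on both sides as optimised at B3LYP-D3(BJ)/def2-SVP, comes to 29.6 kcal/mol at B3LYP-D3(BJ)/def2-SVP, 29.7 kcal/mol at M06-2X/def2-TZVP, 35.0 kcal/mol at ωB97X-D/def2-SVP and 28.9 kcal/mol at ωB97M-V/def2-TZVP. We can take the geometry's own level as our reference. Set against B3LYP-D3(BJ)/def2-SVP, M06-2X/def2-TZVP//B3LYP-D3(BJ)/def2-SVP moves the barrier, counted from the reactant at its lowest located minimum, by 0.1 kcal/mol: the two values count as about the same; both barriers are in electronic energy in the gas phase. The remaining comparison uses that same reference. Set against B3LYP-D3(BJ)/def2-SVP, ωB97X-D/def2-SVP//B3LYP-D3(BJ)/def2-SVP raises the barrier, counted from the reactant at its lowest located minimum, by 5.4 kcal/mol; both barriers are in electronic energy in the gas phase.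

Last comes the surrounding medium, with two continuum models for each of two solvents. For the first solvent, the barrier, counted from the reactant at its lowest located minimum, rises by 1.3 kcal/mol on the way from the gas phase into a conductor-like polarizable continuum model of toluene, at B3LYP-D3(BJ)/def2-SVP, in electronic energy. With its second model, the barrier, counted from the reactant at its lowest located minimum, rises by 2.6 kcal/mol on the way from the gas phase into the SMD (solvation model based on density) continuum model of toluene, at B3LYP-D3(BJ)/def2-SVP, in electronic energy. For the other solvent, the barrier, counted from the reactant at its lowest located minimum, rises by 2.5 kcal/mol on the way from the gas phase into a conductor-like polarizable continuum model of acetonitrile, at B3LYP-D3(BJ)/def2-SVP, in electronic energy. With its second model, the barrier, counted from the reactant at its lowest located minimum, rises by 4.1 kcal/mol on the way from the gas phase into the SMD (solvation model based on density) continuum model of acetonitrile, at B3LYP-D3(BJ)/def2-SVP, in electronic energy.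

So where does the step lead? The calculation starts us with a reaction energy that comes to 23.6 kcal/mol between the minima at the two ends of the path, in electronic energy at B3LYP-D3(BJ)/def2-SVP in the gas phase. The step then shows a reaction energy that comes to 18.4 kcal/mol between the minima at the two ends of the path, in electronic energy at ωB97M-V/def2-TZVP//B3LYP-D3(BJ)/def2-SVP in the gas phase. We also have a reaction energy that comes to 16.8 kcal/mol between the separate, relaxed molecules of the two sides, in electronic energy at ωB97M-V/def2-TZVP//B3LYP-D3(BJ)/def2-SVP in the gas phase. The blind forecast of 4.0 kcal/mol for the reaction energy in electronic energy between the separate, relaxed molecules of the two sides at ωB97M-V/def2-TZVP//B3LYP-D3(BJ)/def2-SVP in the gas phase was 12.8 kcal/mol too low.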